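In `[CH:6]#[N+:1][O-:2]` the three reacting atoms stand in a row: C6 bears one hydrogen and is drawn with a triple bond to N1, N1 carries the formal positive charge, and the terminal O2 carries the formal negative charge. In `COC(=O)[C:5]#[C:9]C(F)(F)F` the reacting atoms are the two carbons of the triple bond. C5 is bonded to the carbonyl carbon of a methyl ester group, and C9 is bonded to the carbon of a trifluoromethyl group. The alkyne therefore has two unlike ends, and the way the two molecules are joined matters for what is made. In the product `COC(=O)[c:5]1[cH:6][n:1][o:2][c:9]1C(F)(F)F` the carbon end of the three-atom chain is bonded to the ester-bearing carbon and the oxygen end to the carbon that holds the trifluoromethyl group. C6-C5 forms and O2-C9 forms. These are the two new bonds of the step, and no bond of either reactant is cut. The product ring has five members, with the ester group and the trifluoromethyl group on neighbouring ring carbons and the single ring hydrogen on C6. At the saddle point the reacting atoms C6, N1, O2, C9 and C5 form a ring of five atoms.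

How high does this saddle point lie above the two molecules, and how does the number depend on the level at which the energy is evaluated? The saddle point and the minima on both sides were optimised once, and every other level is a single point on those structures. For what comes next, the level is B3LYP-D3(BJ)/def2-SVP in the gas phase and the energies are given in electronic energy, unless something else is named; a barrier is counted from the separated molecules. The calculation finds a 7.1 kcal/mol barrier in electronic energy above the separated molecules at B3LYP-D3(BJ)/def2-SVP in the gas phase. The energy of the whole step is a reaction energy of -86.8 kcal/mol in electronic energy between the separate, relaxed molecules of the two sides at B3LYP-D3(BJ)/def2-SVP in the gas phase.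

What does a second level give on the same structures? The single points yield a 12.2 kcal/mol barrier in electronic energy above the separated molecules at ωB97X-D/6-311+G(d,p)//B3LYP-D3(BJ)/def2-SVP in the gas phase. As for the shift, set against B3LYP-D3(BJ)/def2-SVP, ωB97X-D/6-311+G(d,p)//B3LYP-D3(BJ)/def2-SVP raises the barrier, counted from the separated molecules, by 5.1 kcal/mol, both in electronic energy in the gas phase. Across the step the same single points give a reaction energy of -87.5 kcal/mol in electronic energy between the separate, relaxed molecules of the two sides at ωB97X-D/6-311+G(d,p)//B3LYP-D3(BJ)/def2-SVP in the gas phase.

And with the other basis set? Here the result is a 13.6 kcal/mol barrier in electronic energy above the separated molecules at ωB97X-D/def2-TZVP//B3LYP-D3(BJ)/def2-SVP in the gas phase. For the step as a whole there is a reaction energy of -86.7 kcal/mol in electronic energy between the separate, relaxed molecules of the two sides at ωB97X-D/def2-TZVP//B3LYP-D3(BJ)/def2-SVP in the gas phase. Against the level of the geometry, set against B3LYP-D3(BJ)/def2-SVP, ωB97X-D/def2-TZVP//B3LYP-D3(BJ)/def2-SVP raises the barrier, counted from the separated molecules, by 6.5 kcal/mol, both in electronic energy in the gas phase.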